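`Cc1cc(=O)n(-c2ccc(F)cc2)nc1C(=O)Nc1cccc(C(=O)N(C)C)[c:1]1[O-:3].C=C[CH2:4][Br:6]`

The bonds at stake are O3-C4 and C4-Br6, in this reaction: `Cc1cc(=O)n(-c2ccc(F)cc2)nc1C(=O)Nc1cccc(C(=O)N(C)C)[c:1]1[O-:3].C=C[CH2:4][Br:6]>>C=C[CH2:4][O:3][c:1]1c(NC(=O)c2nn(-c3ccc(F)cc3)c(=O)cc2C)cccc1C(=O)N(C)C.[Br-:6]`. Read from left to right, O3-C4 forms, joining the negatively charged oxygen on ring carbon C1 to the methylene carbon C4 of the allyl bromide. C4-Br6 breaks, and Br6 appears as bromide, carrying the negative charge. As drawn, from left to right, this step is a displacement of halide from an alkyl halide by an aryloxide.

A sceptic wants three things settled ahead of any number. Which kind of energy is meant? From which zero is it counted? And how far does the barrier of this one saddle point depend on those two choices?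

To have an answer at all, a convention is needed: unless something else is named, barriers are counted from the separated molecules and given in electronic energy, in the gas phase, from OrbMol v2. Structures and energies are those of the neural network potential OrbMol v2, which imitates ωB97M-V/def2-TZVPD; only one starting conformer was followed. On those terms this step has a 4.7 kcal/mol barrier above the separated molecules, in electronic energy.

What does a change of kind do to that number? Here the saddle point carries an 18.7 kcal/mol barrier above the separated molecules, in free energy (low modes after Grimme, 1 atm). The barrier, counted from the separated molecules, rises by 14.0 kcal/mol when free energy (low modes after Grimme, 1 atm) takes the place of electronic energy.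

That figure is tied to a choice of reference, and a careful reader asks which one. A standard state is the reference concentration, or pressure, to which the free energy of each dissolved species is referred. Under a second standard state the step has a 16.8 kcal/mol barrier above the separated molecules, in free energy (low modes after Grimme, 1 M). The barrier, counted from the separated molecules, rises by 12.1 kcal/mol when free energy (low modes after Grimme, 1 M) takes the place of electronic energy.

One question remains: is the separated pair the proper zero at all? The two partners also form a pair in contact, which offers a second zero. This second zero gives a 15.2 kcal/mol barrier above the complex of the two partners, in electronic energy. Counted from the complex of the two partners the barrier in electronic energy is 10.5 kcal/mol higher than counted from the separated molecules. And what of free energy at this zero? There the saddle point has a 15.5 kcal/mol barrier above the complex of the two partners, in free energy (low modes after Grimme, 1 atm).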